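The reactant `C[C:1]1=[C:8](N)[C:6](=O)[C:2](=O)N1` is a five-membered ring. C1 carries a methyl group and the ring nitrogen, and it is drawn with a double bond to C8. C8 bears an amino group and is joined to C6, a carbonyl carbon. C6 is joined to C2, a second carbonyl carbon, which is bonded to the ring nitrogen.

What must change to reach `C[C@@:1]1([C:8](N)=[C:6]=O)N[C:2]1=O`? C2-C6 breaks and C2-C1 forms. C2 stays on the ring nitrogen, so a new ring of C1, the nitrogen and C2 closes. C6 leaves the ring and ends as a terminal carbon, drawn with double bonds both to its oxygen and to C8. In the drawn structures C6-C8 rises to a double bond and C8-C1 drops to a single bond. C1 now holds four different neighbours: the methyl group, the nitrogen, C2 and C8.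

What do the reacting atoms look like at the saddle point? C1, C2, C6 and C8 form a ring of four atoms there.

How are the energies counted? For everything below, energies are given in electronic energy at B3LYP-D3(BJ)/def2-SVP in the gas phase, unless something else is named, and a barrier is counted from the minimum at the reactant end of the path.

How high is the climb at the level of the geometries? The calculation gives a barrier of 81.9 kcal/mol in electronic energy above the minimum at the reactant end of the path at B3LYP-D3(BJ)/def2-SVP in the gas phase.

What do single points at the other levels give for the same climb? One calculation gives a barrier of 81.6 kcal/mol in electronic energy above the minimum at the reactant end of the path at B3LYP/def2-SVP//B3LYP-D3(BJ)/def2-SVP in the gas phase. The other gives a barrier of 81.7 kcal/mol in electronic energy above the minimum at the reactant end of the path at ωB97M-V/def2-TZVP//B3LYP-D3(BJ)/def2-SVP in the gas phase.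

Where does the product lie? At the level of the geometries the calculation gives a 57.1 kcal/mol reaction energy in electronic energy between the minima at the two ends of the path at B3LYP-D3(BJ)/def2-SVP in the gas phase. Next comes a 56.6 kcal/mol reaction energy in electronic energy between the minima at the two ends of the path at B3LYP/def2-SVP//B3LYP-D3(BJ)/def2-SVP in the gas phase. The third calculation gives a 52.8 kcal/mol reaction energy in electronic energy between the minima at the two ends of the path at ωB97M-V/def2-TZVP//B3LYP-D3(BJ)/def2-SVP in the gas phase.

How much does the barrier move when the level changes? According to the calculation, going from B3LYP-D3(BJ)/def2-SVP to B3LYP/def2-SVP//B3LYP-D3(BJ)/def2-SVP, in electronic energy in the gas phase, moves the barrier, counted from the minimum at the reactant end of the path, by 0.3 kcal/mol, which counts as about the same. Likewise, going from B3LYP-D3(BJ)/def2-SVP to ωB97M-V/def2-TZVP//B3LYP-D3(BJ)/def2-SVP, in electronic energy in the gas phase, moves the barrier, counted from the minimum at the reactant end of the path, by 0.1 kcal/mol, which counts as about the same.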